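Where between open chain and ring does the transition state of this cation lie? Look at the step as drawn: `CO[C:8](C(=[OH+])/[CH:5]=[CH:6]/c1ccccc1)=[CH2:4]>>CO[C+:8]1C(O)=[CH:5][C@@H:6](c2ccccc2)[CH2:4]1`. The step drawn here, read from left to right, is a Nazarov cyclisation.

Start with the left-hand structure and work out what is attached to what. C8 carries a methoxy group and a double bond to the methylene end, C4. C8 is also joined to the protonated carbonyl carbon. That carbon is joined to C5, and C5 has a double bond to C6, which carries the phenyl ring. What has to happen? C4 and C6 are the two ends of this chain, so a bond between them closes a ring. Count the atoms on the right and you find a five-membered ring.

Which bonds change in the drawing? One bond forms, C4-C6. C4-C8 drops to a single bond, and C5-C6 drops to a single bond too. On the right, the hydroxy-bearing carbon has its double bond to C5, and the formal positive charge stands on C8, where the left side has it on oxygen.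

Now go to the saddle point. How long is the new bond there? By bond order is meant the Wiberg bond order in the IAO basis, by charge the IAO charge, at B3LYP-D3(BJ)/def2-SVP. The optimised structure has C4-C6 measuring 2.24 Å at the transition state, against C4-C6 measuring 1.55 Å at the product end of the path. And its bond order? You find a bond order of 0.36 for C4-C6 at the transition state, and C4-C6 stands at 34% of its change in bond order. What about the two drawn double bonds, C4-C8 and C5-C6? The same structure has a bond order of 1.41 for C4-C8 and a bond order of 1.24 for C5-C6.

Does charge build up on either closing end? The calculation has C4 with a charge of -0.26 e at the reactant end of the path and C4 with a charge of -0.26 e at the transition state. For the other end, you have C6 with a charge of -0.01 e at the reactant end of the path and C6 with a charge of -0.02 e at the transition state.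

Where does that place the saddle point? The transition state is early.

How high is the climb? What follows is electronic energy at ωB97M-V/def2-TZVP on geometries from B3LYP-D3(BJ)/def2-SVP in the gas phase wherever nothing else is named, with each barrier counted from the minimum at the reactant end of the path. The climb comes out as an 8.8 kcal/mol barrier in electronic energy above the minimum at the reactant end of the path at ωB97M-V/def2-TZVP//B3LYP-D3(BJ)/def2-SVP in the gas phase. And where does the step end? The ring closes with a reaction energy in electronic energy between the minima at the two ends of the path at ωB97M-V/def2-TZVP//B3LYP-D3(BJ)/def2-SVP in the gas phase that comes to -20.1 kcal/mol.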